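`C=CC[N+:6](=[CH2:8])[O-:7].C[C:9]#[CH:1]>>C=CC[N:6]1[CH2:8][CH:1]=[C:9](C)[O:7]1`

`C=CC[N+:6](=[CH2:8])[O-:7].c1csc([C:9]#[CH:1])c1>>C=CC[N:6]1[CH2:8][CH:1]=[C:9](c2cccs2)[O:7]1`

Read from left to right, both reactions drawn here are of one class: each is a 1,3-dipolar cycloaddition of a nitrone to an alkyne.

The single change: C9 carries a methyl group in the methyl member and a 2-thienyl group in the 2-thienyl member. The group sits directly on C9, an atom that takes on a new bond, while C1 at the other alkyne end carries hydrogen. In the methyl member the alkyne partner is propyne; in the 2-thienyl member it is a thiophene with the alkyne on the ring carbon next to sulfur. The nitrone appears in both reactions: N6 has a positive formal charge, an allyl group, a double bond to the methylene carbon C8, and a bond to O7, which has a negative formal charge. The allyl double bond is untouched as drawn. Two bonds form: C8-C1 and O7-C9. No bond breaks as drawn. C8-N6 drops to a single bond, and C1-C9 goes from triple to double. Both products are neutral rings of five atoms, N6, C8, C1, C9 and O7, with the allyl group on N6 and the C1-C9 double bond inside the ring. The varied group ends up on the ring carbon bonded to O7.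

Gaps of 1.0 kcal/mol or less are left uncalled; the two barriers have one kind of zero: the separated molecules; one set of geometries, from the gas phase, serves both media; all barriers here are electronic energies from one level, B3LYP-D3(BJ)/def2-SVP.

The methyl member's barrier stands at 7.7 kcal/mol and the 2-thienyl member's at 6.6 kcal/mol in the gas phase; the gap is 1.1 kcal/mol, and the lower barrier is the 2-thienyl member's.

The barriers in a conductor-like polarizable continuum model of toluene are 9.9 kcal/mol for the methyl member and 7.8 kcal/mol for the 2-thienyl member, a gap of 2.1 kcal/mol with the 2-thienyl member as the lower.

The change from the gas phase to the conductor-like model of toluene moves the methyl member's barrier by +2.2 kcal/mol and the 2-thienyl member's by +1.2 kcal/mol: the gap (the 2-thienyl member's barrier less the methyl member's) goes from -1.1 kcal/mol to -2.1 kcal/mol and so moves by 1.0 kcal/mol.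

With 266 pairs of 274 reactions of this class counted, 2.2 kcal/mol is the median size of a barrier's move and 0.2 kcal/mol that of a gap's; eight of ten gaps move by 0.4 kcal/mol or less; of the 183 pairs whose gap is called in the gas phase, the order is kept in the conductor-like model of toluene by 173, turned round by none and too close to call for 10; this pair is one of those counted.

As for a further pair of this class, the gap in the conductor-like model of toluene is usually found within 0.4 kcal/mol of the gap in the gas phase; a single barrier is another matter: its median move, 2.2 kcal/mol, is at least twice the gap's, 0.2 kcal/mol; none of these numbers says how accurate the continuum model is.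

Worked on this pair: a move of 1.0 kcal/mol, beyond the 0.4 kcal/mol that eight of ten keep; the 2-thienyl member has the lower barrier in the gas phase and in the conductor-like model of toluene alike: the order holds.

How often such an estimate holds was counted on some computed cases of the class; for further cases it may hold less often.

With the geometries unchanged, a better level, ωB97M-V/def2-TZVP, gives gas-phase barriers of 12.3 kcal/mol for the methyl member and 13.5 kcal/mol for the 2-thienyl member. By those values the methyl member has the lower barrier, the reverse of the order found above. In toluene, by the same solvent shifts as above, they become 14.5 kcal/mol for the methyl member and 14.7 kcal/mol for the 2-thienyl member, so there the two barriers are too close to rank.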